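`CC(=O)[C:8]1=[CH:5][CH:9]=[C:1](C)[CH2:4][S:7](=O)(=O)[CH2:6]1`

A: The reactant is a seven-membered ring. S7 sits in it, carries two oxygens and has a methylene group on each side, C4 and C6.

B: What stands next to those two carbons?

A: C4 is bonded to C1, which bears a methyl group. C6 is bonded to C8, which bears an acetyl group. C9 and C5 link C1 to C8, with double bonds at C1-C9 and C5-C8.

B: And the step itself?

A: As drawn, it is `CC(=O)[C:8]1=[CH:5][CH:9]=[C:1](C)[CH2:4][S:7](=O)(=O)[CH2:6]1>>CC(=O)[C:8](/[CH:5]=[CH:9]\[C:1](C)=[CH2:4])=[CH2:6].O=[S:7]=O`.

B: Which bonds change?

A: Two bonds break, C4-S7 and C6-S7, and S7 leaves with its two oxygens. What remains is an open chain running C4, C1, C9, C5, C8, C6, with the methyl group still on C1 and the acetyl group still on C8. C4-C1 rises to a double bond, C9-C5 rises to a double bond and C8-C6 rises to a double bond. C1-C9 drops to a single bond, and C5-C8 drops to a single bond. As drawn, from left to right, this step is a cheletropic loss of sulfur dioxide from a 2,7-dihydrothiepine 1,1-dioxide to a hexa-1,3,5-triene whose middle double bond is cis along the chain.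

B: Then on to the path, from the reactant end.

A: In what follows, barriers are counted from the minimum at the reactant end of the path; unless something else is named they are given in electronic energy, in the gas phase, at B3LYP-D3(BJ)/def2-SVP. By bond order is meant the Wiberg bond order in the IAO basis. Look at S7 and its neighbours C4 and C6: 24% into the stretch of the path in which the bonds change, the electronic energy at B3LYP-D3(BJ)/def2-SVP in the gas phase stands at 14.5 kcal/mol above the minimum at the reactant end of the path; C4-S7 is 1.90 Å long (bond order 0.67), C6-S7 is 2.21 Å long (0.50).

B: Where, for C4-S7 and C6-S7, does the transition state lie on that stretch?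

A: The transition state comes at 52% of the stretch of the path in which the bonds change. For the loss of S7, the calculation gives a 22.3 kcal/mol barrier at B3LYP-D3(BJ)/def2-SVP in the gas phase, in electronic energy, above the minimum at the reactant end of the path, and beside it stands a 38.7 kcal/mol barrier at ωB97M-V/def2-TZVP//B3LYP-D3(BJ)/def2-SVP in the gas phase, in electronic energy, above the minimum at the reactant end of the path.

B: How far have C4-S7 and C6-S7 changed at the transition state?

A: The two breaking bonds have made 62% of their change in bond order at the transition state, on average: by that measure (under 40% early, over 60% late) it is late; where it lies on the way, in per cent of the stretch, is another measure.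

B: Do C4-S7 and C6-S7 change together, or one after the other?

A: Along the path C4-S7 lags behind C6-S7. C6-S7 reaches half of its change at 36% of the stretch of the path in which the bonds change, and C4-S7 reaches half of its change at 52% of that stretch. Along the path the bonds change in one stage.

B: And what of C4 and C6 at the far side of the stretch?

A: Take C4-S7 and C6-S7 once more: 100% into the stretch of the path in which the bonds change, the electronic energy at B3LYP-D3(BJ)/def2-SVP in the gas phase stands at 16.5 kcal/mol above the minimum at the reactant end of the path; C4-S7 is 2.71 Å long (bond order 0.10), C6-S7 is 2.93 Å long (0.03). The path goes on beyond the point at 100% of that stretch: the energy there is still 3.1 kcal/mol above the minimum at the product end of the path. The step carries a reaction energy of 13.4 kcal/mol at B3LYP-D3(BJ)/def2-SVP in the gas phase, in electronic energy, between the minima at the two ends of the path. The def2-SVP basis is too small for the bonds of oxidised sulfur. With the geometries unchanged, a better level, ωB97M-V/def2-TZVP, gives this step a reaction energy of +23.1 kcal/mol.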